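`c1coc([C:8]#[CH:7])c1.C[S:4][OH:3]`

I start with what is drawn. The alkyne comes up for reading here. C8 carries the furan ring, joined through the ring carbon next to the ring oxygen. The furan is a five-membered ring with one oxygen in it. C7 is the terminal alkyne carbon and carries its own hydrogen. Now the other molecule, `C[S:4][OH:3]`. S4 carries a methyl group and O3. O3 carries H3, the hydrogen that has to move.

The step as drawn is `c1coc([C:8]#[CH:7])c1.C[S:4][OH:3]>>C[S@@:4]([C:8](c1ccco1)=[CH2:7])=[O:3]`.

As drawn, from left to right, this step is a syn addition of a sulfenic acid to an alkyne over five centres, giving the vinyl sulfoxide.

Now the bookkeeping. Two bonds form, C7-H3 and C8-S4. One bond breaks, O3-H3. So H3 goes from O3 to C7, and S4 goes to C8, the carbon with the furan ring. In `[CH2:7]=[C:8](c1ccco1)[S@:4](C)=[O:3]`, C7 carries two hydrogens, and a double bond joins it to C8. S4 still holds its methyl group and O3, with S4-O3 raised from a single to a double bond, and O3 has no hydrogen left. Those are the atoms I follow.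

I need terms for the energies and the bonds. What follows is electronic energy at B3LYP-D3(BJ)/def2-SVP in the gas phase, with each barrier counted from the complex of the two partners, wherever nothing else is named. Bond orders are Wiberg bond orders in the IAO basis.

I begin the walk with the three bonds C7-H3, C8-S4 and O3-H3. 1% of the way along the stretch of the path in which the bonds change, the electronic energy at B3LYP-D3(BJ)/def2-SVP in the gas phase lies 6.0 kcal/mol above the complex of the two partners; C7-H3 measures 1.95 Å (bond order 0.06), C8-S4 measures 2.83 Å (0.07), O3-H3 measures 0.98 Å (0.80).

Where does the transition state lie? 54% of the stretch of the path in which the bonds change lies before the transition state.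

How high does it stand? The calculation gives a barrier of 13.1 kcal/mol in electronic energy above the complex of the two partners at B3LYP-D3(BJ)/def2-SVP in the gas phase. Beside that comes a barrier of 16.8 kcal/mol in electronic energy above the complex of the two partners at ωB97M-V/def2-TZVP//B3LYP-D3(BJ)/def2-SVP in the gas phase.

I note the shape of the profile. The path has a single stage.

Now H3 itself. Do O3-H3 and C7-H3 change together, or one after the other? Along the path O3-H3 and C7-H3 change together.

How far along the stretch does each of these two get its change done? O3-H3 has made half of its change by 58% of the stretch of the path in which the bonds change, and C7-H3 has made half of its change by 59% of that stretch.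

And the carbon-sulfur bond, C8-S4? C8-S4 has made half of its change by 56% of that stretch.

I go on to the three labelled bonds once more, at a point on the far side of the saddle. 97% of the way along the stretch of the path in which the bonds change, the electronic energy at B3LYP-D3(BJ)/def2-SVP in the gas phase lies 12.8 kcal/mol below the complex of the two partners; C7-H3 measures 1.10 Å (bond order 0.88), C8-S4 measures 2.02 Å (0.74), O3-H3 measures 1.94 Å (0.05).

At 97% of that stretch the path is not yet at its end: the energy there lies 6.6 kcal/mol above the minimum at the product end of the path. The calculation finds a -19.4 kcal/mol reaction energy in electronic energy between the minima at the two ends of the path at B3LYP-D3(BJ)/def2-SVP in the gas phase.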